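Reacting atoms and the groups on them, straight off the drawing: `O=[N+]([O-])c1cccc([C:6]#[N+:9][O-:4])c1.CC/[CH:5]=[CH:1]/C=O>>CC[C@H:5]1[O:4][N:9]=[C:6](c2cccc([N+](=O)[O-])c2)[C@@H:1]1C=O`. The step drawn here, read from left to right, is a 1,3-dipolar cycloaddition of a nitrile oxide to an alkene.

Start with the nitrile oxide. Its carbon C6 carries a benzene ring, and that ring has a nitro group meta to C6. C6 is triply bonded to N9, which bears a formal positive charge, and N9 is bonded to O4, which bears a formal negative charge. The alkene partner is an open-chain aldehyde of five carbons, with C1-C5 as its double bond. C1 carries the formyl group and one hydrogen; C5 carries an ethyl group and one hydrogen, and the formyl and ethyl groups stand trans across C1-C5 as drawn.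

Two bonds form: C6-C1 joins the carbon end of the nitrile oxide to the formyl-bearing carbon, and O4-C5 joins its oxygen end to the ethyl-bearing carbon. C6-N9 drops to a double bond, and C1-C5 drops to a single bond. N9 and O4 carry no formal charge in the product. That product holds a five-membered ring made of O4, N9, C6, C1 and C5, and both C1 and C5 are stereocentres there.

At the saddle point the reacting atoms form a ring of five atoms. The carbonyl group on C1 is s-trans there, with its oxygen on the side of its bond to C1 away from the double bond C1-C5.

One level serves throughout, B3LYP-D3(BJ)/def2-SVP, and the energies are electronic; a solvent model enters by single points alone, on the geometries optimised in the gas phase; the zero of every barrier is the separated molecules. The barrier of this step is 5.7 kcal/mol in the gas phase, 7.0 kcal/mol in a conductor-like polarizable continuum model of toluene; the shift with the change of medium is +1.3 kcal/mol. Across the 1,540 steps counted in this class, the same change of medium shifts the barrier by +0.9 kcal/mol in the median, and by +0.5 kcal/mol to +1.5 kcal/mol in eight of ten; this step is one of the counted; it lies within that span. With a further step of the class in view, the class's rule gives that step's barrier in the conductor-like model of toluene as the one in the gas phase plus 0.9 kcal/mol, plus or minus 0.6 kcal/mol, the span's greatest distance from the median; the margin is as wide as the shift scatters in the class and says nothing of a model's accuracy; more than half of the median shift is margin here (0.6 kcal/mol of 0.9 kcal/mol): the direction carries to a further step, the size much less so. Carried out on this step, the rule gives 5.7 kcal/mol plus 0.9 kcal/mol, that is 6.6 kcal/mol; the calculation in the conductor-like model of toluene gives 7.0 kcal/mol, so that 0.4 kcal/mol lies between the two, inside the margin; with nothing added the gap would be 1.3 kcal/mol.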